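`C1COC([C:9](=[O:1])[SiH3:4])O1`

Start with the groups on the reacting atoms, and you will see that this molecule is easy to take apart. The central atom for you is the carbonyl carbon, C9. What does it carry? It has a double bond to O1, a single bond to Si4, and a single bond to a carbon of a ring. Si4 is the silicon of a silyl group, and it bears three hydrogens besides C9. O1 has C9 as its one neighbour. And the ring? It has five atoms, three carbons and two oxygens. Two methylene carbons are bonded to each other, each of them is bonded to one ring oxygen, and both oxygens are bonded to the remaining ring carbon. That remaining carbon bears one hydrogen and is the ring atom attached to C9. You now have everything you need to read the reaction as drawn: `C1COC([C:9](=[O:1])[SiH3:4])O1>>C1COC([C:9][O:1][SiH3:4])O1`.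

As drawn, from left to right, this step is a 1,2-shift of silicon from carbon to oxygen in an acylsilane.

Which bonds change, then? Look at the labels on both sides. Si4-C9 breaks, and C9 is parted from the silyl group. Si4-O1 forms, a new bond between silicon and the carbonyl oxygen. C9-O1 drops to a single bond. What do you find in the product, `[SiH3:4][O:1][C:9]C1OCCO1`? O1 now bears two neighbours, Si4 and C9, and Si4 bears O1 with its three hydrogens. C9 now bears two neighbours as drawn, O1 and the ring carbon. The ring has the same atoms and bonds on both sides of the arrow.

In this class one molecule passes through the saddle point; level, geometries and harmonic frequencies: B3LYP-D3(BJ)/def2-SVP, gas phase; both barriers count from the reactant at its lowest located minimum.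

Vibrations keep half a quantum each even at absolute zero: the zero-point energy; its change on the way to the saddle point goes into the barrier.

The barrier goes from 40.3 kcal/mol in electronic energy to 39.7 kcal/mol with zero-point energy: by -0.6 kcal/mol.

81 reactions of the class are counted: their median correction is -0.7 kcal/mol, and four of five run from -1.1 kcal/mol to -0.4 kcal/mol.

For a further reaction of the class: its electronic barrier less 0.7 kcal/mol, margin 0.4 kcal/mol: enough in at least four of five counted reactions.

40.3 kcal/mol less 0.7 kcal/mol leaves 39.6 kcal/mol; computed: 39.7 kcal/mol; the gap, 0.1 kcal/mol, lies inside the margin. On the same geometries the more reliable ωB97M-V/def2-TZVP gives this step an electronic barrier of 33.1 kcal/mol.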